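Can you walk me through what happens to the atoms in this step, and what I can carry over to a further step of its kind?

Read the groups on the reacting atoms straight off the drawing: `c1ccc(O[C@H:1]([O:3][CH:9]=[CH2:8])[CH:7]=[CH2:6])cc1>>c1ccc(O/[CH:1]=[CH:7]/[CH2:6][CH2:8][CH:9]=[O:3])cc1`. The step drawn here, read from left to right, is a Claisen-type [3,3]-sigmatropic rearrangement of an allyl vinyl or allyl aryl ether, sulfide or amine.

On the left stands one molecule built around C1, a stereocentre that carries a hydrogen, a phenoxy group, a vinyl group made of C7 and C6, and O3. That oxygen links C1 to a second vinyl group, made of C9 and C8. C6 and C8 are both methylene ends, and the chain C6, C7, C1, O3, C9, C8 holds all the atoms that matter here.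

On the right stands one open-chain molecule, an aldehyde with its carbonyl at C9. From C9 the chain runs through two methylene groups, C8 and C6, to C7, which is doubly bonded to C1. The phenoxy group sits on C1, and the double bond is drawn trans.

The new bond is C8-C6, between the two methylene ends, and O3-C1 is lost. C9-O3 rises to a double bond, and so does C1-C7. C8-C9 drops to a single bond, as does C7-C6. The stereocentre drawn at C1 is gone on the right.

Only the level of the energy changes: the geometries are those of B3LYP-D3(BJ)/def2-SVP; the comparison is of electronic energies in the gas phase; by reaction energy is meant the difference between the reactant and the product, each at its lowest located minimum. The reaction energy of this step is -13.1 kcal/mol at M06-2X/def2-TZVP, -14.7 kcal/mol at ωB97M-V/def2-TZVP; that is a shift of -1.6 kcal/mol. In this class, with 2,197 steps counted, the shift has a median of -2.6 kcal/mol, eight of ten from -3.4 kcal/mol to -1.4 kcal/mol; among those counted, this step lies inside that span. On a further step of the class, the estimate of the reaction energy at ωB97M-V/def2-TZVP is the value at M06-2X/def2-TZVP less 2.6 kcal/mol, allowing 1.2 kcal/mol, that span's farthest reach from its median; the margin is on the shift between the two levels alone, not on how accurate either level is. Applied to this step, the rule turns -13.1 kcal/mol into -15.7 kcal/mol (less 2.6 kcal/mol), against -14.7 kcal/mol at ωB97M-V/def2-TZVP; 1.0 kcal/mol apart, inside the margin.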